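Look at what hangs on the reacting carbons in this substrate: `C[C:8](=[CH2:4])/[CH:9]=[CH:2]/COC/[CH:3]=[CH:1]/C>>C[C:8]1=[CH:9][C@H:2]2COC[C@@H:3]2[C@@H:1](C)[CH2:4]1`. C8 carries a methyl group and stands next to the terminal methylene C4. C9 bears a hydrogen and links C8 to C2. C2 and C3 each carry a methylene, and those two methylenes are joined through one ether oxygen, which ties the two alkenes into one chain. C1, at the other end, carries the second methyl group. The step drawn here, read from left to right, is an intramolecular Diels-Alder reaction. Two bonds form, C4-C1 and C2-C3. C8-C9 rises to a double bond, and C4-C8, C9-C2 and C1-C3 each drop to a single bond. The product carries a six-membered carbon ring fused to a five-membered ring that holds the oxygen.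

How high is the climb to that product, and how far does the number differ from one level of theory to the next? The saddle point and the minima on both sides were optimised at B3LYP-D3(BJ)/def2-SVP, and each other level here is a single point on those geometries. The saddle point is trans: the two rings meet at a reacting carbon-carbon bond, and the two atoms on its carbons that lie in neither ring stand on opposite sides of that bond.

What follows is electronic energy at B3LYP-D3(BJ)/def2-SVP in the gas phase, with each barrier counted from the reactant at its lowest located minimum, wherever nothing else is named. The calculation finds a barrier of 25.7 kcal/mol at B3LYP-D3(BJ)/def2-SVP in the gas phase, in electronic energy, above the reactant at its lowest located minimum. From substrate to product, the step has a reaction energy of -32.6 kcal/mol at B3LYP-D3(BJ)/def2-SVP in the gas phase, in electronic energy, between the reactant and the product, each at its lowest located minimum.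

Start with the basis set, the one difference at the next level to read. Closing the two rings costs a barrier of 25.1 kcal/mol at B3LYP-D3(BJ)/6-31G(d)//B3LYP-D3(BJ)/def2-SVP in the gas phase, in electronic energy, above the reactant at its lowest located minimum. Product against substrate comes out as a reaction energy of -33.0 kcal/mol at B3LYP-D3(BJ)/6-31G(d)//B3LYP-D3(BJ)/def2-SVP in the gas phase, in electronic energy, between the reactant and the product, each at its lowest located minimum. Set against B3LYP-D3(BJ)/def2-SVP, B3LYP-D3(BJ)/6-31G(d)//B3LYP-D3(BJ)/def2-SVP moves the barrier, counted from the reactant at its lowest located minimum, by 0.6 kcal/mol: the two values count as about the same; both barriers are in electronic energy in the gas phase.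

Now keep that basis set and take the dispersion term off. The ring closure then costs a barrier of 31.5 kcal/mol at B3LYP/6-31G(d)//B3LYP-D3(BJ)/def2-SVP in the gas phase, in electronic energy, above the reactant at its lowest located minimum. The two ends of the step stand apart by a reaction energy of -28.4 kcal/mol at B3LYP/6-31G(d)//B3LYP-D3(BJ)/def2-SVP in the gas phase, in electronic energy, between the reactant and the product, each at its lowest located minimum. Set against B3LYP-D3(BJ)/def2-SVP, B3LYP/6-31G(d)//B3LYP-D3(BJ)/def2-SVP raises the barrier, counted from the reactant at its lowest located minimum, by 5.8 kcal/mol; both barriers are in electronic energy in the gas phase.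

Another functional comes next, on the basis set of the geometry's own level. Here the step has a barrier of 23.6 kcal/mol at PBE0-D3(BJ)/def2-SVP//B3LYP-D3(BJ)/def2-SVP in the gas phase, in electronic energy, above the reactant at its lowest located minimum. Substrate and product are separated by a reaction energy of -43.1 kcal/mol at PBE0-D3(BJ)/def2-SVP//B3LYP-D3(BJ)/def2-SVP in the gas phase, in electronic energy, between the reactant and the product, each at its lowest located minimum. Set against B3LYP-D3(BJ)/def2-SVP, PBE0-D3(BJ)/def2-SVP//B3LYP-D3(BJ)/def2-SVP lowers the barrier, counted from the reactant at its lowest located minimum, by 2.1 kcal/mol; both barriers are in electronic energy in the gas phase.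

Stay with that functional and change the basis set. The closure now costs a barrier of 24.2 kcal/mol at PBE0-D3(BJ)/def2-TZVP//B3LYP-D3(BJ)/def2-SVP in the gas phase, in electronic energy, above the reactant at its lowest located minimum. For the whole step there is a reaction energy of -39.6 kcal/mol at PBE0-D3(BJ)/def2-TZVP//B3LYP-D3(BJ)/def2-SVP in the gas phase, in electronic energy, between the reactant and the product, each at its lowest located minimum. Set against B3LYP-D3(BJ)/def2-SVP, PBE0-D3(BJ)/def2-TZVP//B3LYP-D3(BJ)/def2-SVP lowers the barrier, counted from the reactant at its lowest located minimum, by 1.5 kcal/mol; both barriers are in electronic energy in the gas phase.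

One level remains, with a third functional on that same basis set. The ring closure comes to a barrier of 30.8 kcal/mol at ωB97X-D/def2-TZVP//B3LYP-D3(BJ)/def2-SVP in the gas phase, in electronic energy, above the reactant at its lowest located minimum. The whole step comes to a reaction energy of -36.4 kcal/mol at ωB97X-D/def2-TZVP//B3LYP-D3(BJ)/def2-SVP in the gas phase, in electronic energy, between the reactant and the product, each at its lowest located minimum. Set against B3LYP-D3(BJ)/def2-SVP, ωB97X-D/def2-TZVP//B3LYP-D3(BJ)/def2-SVP raises the barrier, counted from the reactant at its lowest located minimum, by 5.1 kcal/mol; both barriers are in electronic energy in the gas phase.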